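In the step `CC(=O)[NH:6]/[CH:7]=[C:4](/C)C#N>>CC(=O)[N@H+:6]1[CH-:7][C@@:4]1(C)C#N`, which bonds change between the labelled atoms, and what is the barrier of this step in two kinds of calculation on one set of geometries, set among the steps of its class? N6 carries an acetyl group and one hydrogen, C7 carries one hydrogen, and C4 carries a methyl group and a cyano group. A carbon-nitrogen bond forms and a carbon-carbon double bond becomes a single bond: this step and the other members of its class, steps that start from one molecule, taken from a public data set and computed anew, share this pattern of bonds. The class takes in which changing bonds share an atom and leaves out all else in a structure; in size the members go up to 10 non-hydrogen atoms. The reactant is an open-chain secondary amide: the amide nitrogen N6 is bonded to the alkene carbon C7, and C7 is double-bonded to C4. N6 and C4 share the neighbour C7, so the new bond joins two atoms that are both bonded to C7. The new bond N6-C4 forms. In the same step C4-C7 drops to a single bond. At the saddle point N6, C7 and C4 form a ring of three atoms. The product has a three-membered ring of N6, C7 and C4, closed by the new bond. N6 now bears a formal positive charge beside its acetyl group and its hydrogen, C7 bears a formal negative charge beside its hydrogen, and C4 is bonded to N6, C7, the methyl group and the cyano group. The geometries come from B3LYP-D3(BJ)/def2-SVP; the barriers, electronic energies in the gas phase, count from the minimum at the reactant end of the path. Between B3LYP/def2-SVP and B3LYP-D3(BJ)/def2-SVP this step's barrier moves by -0.6 kcal/mol: from 91.6 kcal/mol to 91.0 kcal/mol. Eight of ten of the 96 steps of its class computed alike show a move between -1.3 kcal/mol and +0.4 kcal/mol, with a median of -0.4 kcal/mol: this step lies inside that span. The class's median move is small, -0.4 kcal/mol, so it is the allowance that counts; for a next step of this class computed alike, add the class's median to its barrier at B3LYP/def2-SVP and allow 0.9 kcal/mol either way for the barrier at B3LYP-D3(BJ)/def2-SVP: in the class itself that held for eight of ten or more of the steps. If nothing is added, this step's barrier at B3LYP/def2-SVP is 0.6 kcal/mol off the one at B3LYP-D3(BJ)/def2-SVP; once the median is added the distance is 0.2 kcal/mol (the sum: 91.2 kcal/mol): within the allowance. This step is one of the 96 steps counted.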